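In `C[C:6](c1ccccc1)=[N+:1]=[N-:9].N#C[C:2]#[CH:5]>>C[C@:6]1(c2ccccc2)[N:1]=[N:9][CH:5]=[C:2]1C#N`, which bonds have to be made and broken, and what does each reacting atom carry?

The step drawn here, read from left to right, is a 1,3-dipolar cycloaddition of a diazo compound to an alkyne. Let us take the bonds one at a time. Two bonds have to be made: C6-C2 and N9-C5. None of the existing bonds is drawn as breaking. C6-N1 is a double bond in the diazo compound and drops to a single bond in the product. C2-C5 is the triple bond of the alkyne and drops to a double bond. N1-N9 is drawn as a double bond on both sides of the arrow, so the drawing alone shows it unchanged.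

Now the two molecules. The diazo compound `C[C:6](=[N+:1]=[N-:9])c1ccccc1` holds a chain of three atoms, C6, N1 and N9, with a formal positive charge on N1 and a formal negative charge on N9. C6, the carbon end of that chain, bears a methyl group and a phenyl group and carries no hydrogen. N9 is the terminal atom of the chain. In the alkyne `[CH:5]#[C:2]C#N`, C5 is the terminal carbon and bears one hydrogen, while C2 bears the cyano group. The new bonds therefore join the carbon end of the chain to the alkyne carbon with the cyano group, and the terminal nitrogen to the alkyne carbon with the hydrogen.

The product `C[C@:6]1(c2ccccc2)[N:1]=[N:9][CH:5]=[C:2]1C#N` is a neutral ring of five atoms, with no formal charges left. Its new feature at C6 is a carbon with four different substituents, methyl, phenyl, N1 and C2, drawn as a stereocentre.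

On geometries from B3LYP-D3(BJ)/def2-SVP throughout: electronic energies in the gas phase, with barriers from the separated molecules. At B3LYP-D3(BJ)/def2-SVP this step's barrier is 5.8 kcal/mol, at B3LYP-D3(BJ)/def2-TZVP 7.8 kcal/mol: a move by +2.0 kcal/mol. Among the 226 steps of its class computed alike the median move is +2.8 kcal/mol; between +1.8 kcal/mol and +4.6 kcal/mol lie eight of ten: this step lies inside that span. A next step of this class computed alike: its barrier at B3LYP-D3(BJ)/def2-SVP plus the class's median, give or take 1.8 kcal/mol, is what to expect at B3LYP-D3(BJ)/def2-TZVP: it held in eight of ten or more of these steps. Held against this step: the sum, 8.6 kcal/mol, lies 0.8 kcal/mol from the barrier at B3LYP-D3(BJ)/def2-TZVP, 7.8 kcal/mol: inside the allowance.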